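`Clc1ccc(/[CH:9]=[S+:7]/[O-:1])cc1.CS[C:8]#[CH:5]>>CS[C:8]1=[CH:5][O:1][S:7][C@H:9]1c1ccc(Cl)cc1`

`Clc1ccc(/[CH:9]=[S+:7]/[O-:1])cc1.Cl[C:8]#[CH:5]>>Clc1ccc([C@H:9]2[S:7][O:1][CH:5]=[C:8]2Cl)cc1`

Each of the two reactions drawn here, read from left to right, is a 1,3-dipolar cycloaddition of a sulfine (a thiocarbonyl oxide) to an alkyne.

The single change between the two structures is the group on C8 of the alkyne: a methylthio group in the methylthio member, a chloro group in the chloro member. C8 is one of the reacting atoms, and the varied group stands directly on it. The other alkyne carbon, C5, carries a hydrogen in both members. The partner of the alkyne is the same sulfine in both reactions. Its carbon C9 bears a hydrogen and a para-chlorophenyl ring and is doubly bonded to S7; S7 has a formal positive charge and is singly bonded to O1, which has a formal negative charge. The chlorine on that ring stands on no reacting atom. In both reactions two bonds form, C9-C8 and O1-C5. C9-S7 drops to a single bond, C8-C5 drops to a double bond, and no bond breaks as drawn. Each product is an uncharged five-membered ring of S7, O1, C5, C8 and C9. Its ring carbon C9 is a stereocentre bearing the para-chlorophenyl ring, and C8 bears the methylthio group in one product and the chloro group in the other.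

Electronic energy and the gas phase hold for every barrier here; two barriers that lie 1.0 kcal/mol or less apart count as too close to call; no structure is optimised anew for either level: the geometries are those of B3LYP-D3(BJ)/def2-SVP; the two barriers have one kind of zero: the separated molecules.

At B3LYP-D3(BJ)/def2-SVP the calculation gives 6.8 kcal/mol for the methylthio member and 9.9 kcal/mol for the chloro member: the two lie 3.1 kcal/mol apart, and the methylthio member has the lower barrier.

For the methylthio member the barrier at B3LYP-D3(BJ)/def2-TZVP is 14.5 kcal/mol, for the chloro member it is 17.3 kcal/mol: the methylthio member has the lower one, by 2.8 kcal/mol.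

From B3LYP-D3(BJ)/def2-SVP to B3LYP-D3(BJ)/def2-TZVP the methylthio member's barrier moves by +7.7 kcal/mol and the chloro member's by +7.4 kcal/mol; taken as the chloro member's barrier less the methylthio member's, the gap is +3.1 kcal/mol at B3LYP-D3(BJ)/def2-SVP and +2.8 kcal/mol at B3LYP-D3(BJ)/def2-TZVP, a move of 0.3 kcal/mol.

Among 562 counted pairs that 457 reactions of the class form, 8.1 kcal/mol is the median size of a barrier's move and 0.6 kcal/mol that of a gap's; eight of ten gaps move by 1.0 kcal/mol or less; the order that is called at B3LYP-D3(BJ)/def2-SVP, in 276 pairs, stands at B3LYP-D3(BJ)/def2-TZVP in 217, is turned round in none and is too close to call in 59; this pair is among those counted.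

If a further pair of this class is in question, the gap at B3LYP-D3(BJ)/def2-SVP carries over to B3LYP-D3(BJ)/def2-TZVP as it is, within 1.0 kcal/mol in eight cases of ten; a barrier by itself moves by 8.1 kcal/mol in the median, at least twice as far as a gap (0.6 kcal/mol); the 1.0 kcal/mol comes from the spread of the gaps' moves and holds nothing of the error of either level.

This pair's gap moves by 0.3 kcal/mol, within the 1.0 kcal/mol that eight of ten keep; the order of the two holds, with the methylthio member the lower at B3LYP-D3(BJ)/def2-SVP as at B3LYP-D3(BJ)/def2-TZVP.

How often such an estimate holds was counted on some computed cases of the class; for further cases it may hold less often.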